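Which bonds change in `O=[C:4]1[NH:1][CH:9](O)[CH2:2]1>>O[CH:9]=[CH2:2].O=[C:4]=[NH:1]`, and what barrier does the calculation give for this step and for its like?

The bonds to be made are two double bonds, built on single bonds already present: C9-C2 and N1-C4 each rise to a double bond, while C2-C4 and C9-N1 break. A class means here the same pattern of bonds that form, break or change their order, between the same elements; its members are steps of two public data sets, computed anew.

The reactant is a four-membered lactam with a hydroxyl group on the ring. Its ring holds the four atoms C4, N1, C9 and C2, joined in that sequence and closed by the bond from C2 to C4. C4 is the carbonyl carbon: it bears a doubly bonded oxygen and no hydrogen. N1 is the ring nitrogen, bonded to C4 and C9, and it bears one hydrogen. C9 bears the hydroxyl group and one hydrogen. C2 is a methylene carbon, bonded to C9 and C4. The ring carries no other substituent. The two bonds that break share no atom: C2-C4 joins the methylene carbon to the carbonyl carbon, and C9-N1 joins the hydroxyl-bearing carbon to the nitrogen.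

The step splits one molecule into two. Vinyl alcohol is new, with its double bond C9-C2, the hydroxyl group and one hydrogen on C9, and two hydrogens on C2. Isocyanic acid is new as well, with its double bond N1-C4, one hydrogen on N1, and the doubly bonded oxygen on C4. Each hydrogen stays on the atom that bears it in the reactant. At the saddle point the reacting atoms C2, C4, N1 and C9 form a ring of four atoms.

Geometries from B3LYP-D3(BJ)/def2-SVP; on them electronic energies in the gas phase, barriers from the minimum at the reactant end of the path. This step's barrier is 43.6 kcal/mol at M06-2X/def2-TZVP and 44.0 kcal/mol at ωB97M-V/def2-TZVP: it moves by +0.4 kcal/mol. Of its class 85 steps are computed alike: for them that move has a median of +0.6 kcal/mol, and eight of ten lie between -0.3 kcal/mol and +1.7 kcal/mol: this step lies inside that span. In eight of ten or more of these steps the class's median, added to the barrier at M06-2X/def2-TZVP, gave the barrier at ωB97M-V/def2-TZVP to within 1.1 kcal/mol: on a next step of the class computed alike allow for that much. On this step itself 43.6 kcal/mol with the median added gives 44.2 kcal/mol, 0.2 kcal/mol from the 44.0 kcal/mol at ωB97M-V/def2-TZVP: within that allowance; without the median added the miss is 0.4 kcal/mol; this step is itself among the 85 steps counted.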